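Take the bonds to be made and broken, named by their labels, and read them off this reaction: `C=[C:1]=[O:4].CO[C:8](C)=[C:3]=O>>C=[C:1]1[O:4][C:3](=O)[C@:8]1(C)OC`. As drawn, from left to right, this step is a [2+2] cycloaddition of two ketenes to a 4-alkylidene beta-lactone (the diketene type).

What do you have on the left? Two ketenes. The plain one, `C=[C:1]=[O:4]`, has a methylene end joined by a double bond to C1, and C1 is joined by a second double bond to O4. Its end carbon carries two hydrogens and nothing else. The substituted one, `CO[C:8](C)=[C:3]=O`, has a chain of that kind too: C8 is joined by a double bond to C3, and C3 by a double bond to its own oxygen. Now look at C8. It carries a methoxy group, bound through oxygen, and a methyl group.

What has to happen between these two molecules? C8-C1 forms. C3-O4 forms. That gives you two new bonds, one between two carbons and one between a carbon and an oxygen, and each joins an atom of one ketene to an atom of the other. C8-C3 drops to a single bond. C1-O4 drops to a single bond. Does any pair of atoms come apart altogether? No: as drawn, nothing breaks, and each of those two atom pairs stays joined by a single bond.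

Which double bonds stay as they are? Two of them. C1 keeps its double bond to the methylene end, and C3 keeps its double bond to its own oxygen.

Now read the right-hand side, `C=[C:1]1[O:4][C:3](=O)[C@:8]1(C)OC`. Walk round the ring: C1, O4, C3, C8, and back to C1. That is a ring of four atoms, with O4 as its one oxygen. C1 bears the methylene group outside the ring, joined by a double bond. C3 bears the carbonyl oxygen, and with O4 beside it that makes a lactone. C8 has four single bonds: to C1, to C3, to the methyl group and to the oxygen of the methoxy group. It is a stereocentre, drawn here with one configuration, and both of its substituents from the ketene are still on it.

How far a bond has come means the share that it has made of its change in Wiberg bond order between the path's two ends; energies are electronic, at B3LYP-D3(BJ)/def2-SVP, in the gas phase, counted from the complex of the two partners. The barrier comes to 18.0 kcal/mol, the reaction energy to -31.8 kcal/mol. The saddle point has C8-C1 at 1.91 Å (bond order 0.43) and C3-O4 at 2.43 Å (bond order 0.12). There the two forming bonds have come 29% of their way on the mean; in its class, 251 steps computed alike, the median is 33% and eight of ten lie between 26% and 44%: this step lies inside that span. These steps split at their median reaction energy, -30.8 kcal/mol: the more downhill half has its saddle points at a median of 28%, the other half at 39%: in this class the bonds have come less far at the saddle points of the more downhill steps; this step is of the more downhill half. Three classes, computed alike and ordered by their median reaction energies, each with that median and, behind it, the median of how far the bonds have come at its saddle points: 145 steps of the kind a 1,3-dipolar cycloaddition of an azide to an alkyne: -66.6 kcal/mol, 22%; this step's own class, 251 steps: -30.8 kcal/mol, 33%; 73 steps of the kind a 1,5-shift of an acyl group between the two oxygens of an enol ester of a 1,3-dicarbonyl compound: +0.3 kcal/mol, 50%. In 97 of every 100 steps of this step's class the bond that stands in C8-C1's place is further along at the saddle point than the one in C3-O4's, in 0 the other way round; in 3 the two are level or no call can be made; in this step C8-C1 is the further along. On a next step of this step's class allow for 11 points to either side of the class's median: eight of ten or more of its steps lie within that; less far the more downhill that next step is.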